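The task is to follow the reaction `[CH:3]#[N+:4][NH-:8].COc1ccccc1C[C:2]#[CH:6]>>COc1ccccc1C[c:2]1[cH:3][n:4][nH:8][cH:6]1` along its path and to say where its transition state lies and how high its barrier stands.

The left partner is a chain of three atoms, C3, N4 and N8. C3 carries one hydrogen and is joined to N4 by a triple bond; N4 bears the positive formal charge and is joined by a single bond to N8, which carries one hydrogen and the negative formal charge. The right partner has a triple bond between C2 and C6. C6 is the terminal carbon with its hydrogen, while C2 bears a methylene group that links it to a benzene ring; the ring carbon next to the one holding that methylene bears a methoxy group. Apart from hydrogen, the only group on the reacting atoms is that methylene on C2.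

Two bonds form: C3-C2 and N8-C6. The ends of the chain thus meet the two carbons of the triple bond, and the new ring runs through C2, C3, N4, N8 and C6. The drawn product has a five-membered ring with two neighbouring nitrogen atoms and carries no formal charges; the methoxy group and the benzene ring stand unchanged on both sides.

The step drawn here, read from left to right, is a 1,3-dipolar cycloaddition of a nitrile imine to an alkyne.

The level is B3LYP-D3(BJ)/def2-SVP in the gas phase, the energies are given in electronic energy and a barrier is counted from the complex of the two partners, unless something else is named. By bond order is meant the Wiberg bond order in the IAO basis.

The atoms to look at are the pairs C3-C2 and N8-C6. In the calculation, once 2% of the stretch of the path in which the bonds change lies behind, the electronic energy at B3LYP-D3(BJ)/def2-SVP in the gas phase has come to 7.6 kcal/mol above the complex of the two partners; C3-C2 measures 2.58 Å (bond order 0.08), N8-C6 measures 2.59 Å (0.08).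

Where does the transition state lie? 22% of the stretch of the path in which the bonds change lies before the transition state.

How far have the two forming bonds come at that saddle point? The two forming bonds have made 17% of their change in bond order at the transition state, on average: by that measure (under 40% early, over 60% late) it is early; where it lies on the way, in per cent of the stretch, is another measure.

How high is the barrier? The calculation gives a barrier of 11.2 kcal/mol in electronic energy above the complex of the two partners at B3LYP-D3(BJ)/def2-SVP in the gas phase. Beside it stands a barrier of 13.2 kcal/mol in electronic energy above the complex of the two partners at ωB97M-V/def2-TZVP//B3LYP-D3(BJ)/def2-SVP in the gas phase.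

The path has a single stage.

What do the pairs C3-C2 and N8-C6 look like on the descent? Once 76% of the stretch of the path in which the bonds change lies behind, the electronic energy at B3LYP-D3(BJ)/def2-SVP in the gas phase has come to 55.8 kcal/mol below the complex of the two partners; C3-C2 measures 1.58 Å (bond order 1.05), N8-C6 measures 1.79 Å (0.93).

The path goes on beyond the point at 76% of that stretch: the energy there is still 47.8 kcal/mol above the minimum at the product end of the path.

The step has a reaction energy that comes to -103.6 kcal/mol in electronic energy between the minima at the two ends of the path at B3LYP-D3(BJ)/def2-SVP in the gas phase.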